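`C/C(C1CCC1)=[C:8]1\[CH2:7][C:5](=O)[O:3]1`

Bonds to break: C7-C5 and O3-C8, in `C/C(C1CCC1)=[C:8]1\[CH2:7][C:5](=O)[O:3]1>>CC(C1CCC1)=[C:8]=[CH2:7].O=[C:5]=[O:3]`. As drawn, from left to right, this step is a loss of carbon dioxide from a 4-alkylidene beta-lactone to an allene. No atom pair gets a new bond. The reactant's ring has four atoms: O3, C5, C7 and C8. C5 is the carbonyl carbon, with its exocyclic oxygen, and it is joined to O3 as an ester link. C7 is a methylene carbon between C5 and C8 and carries two hydrogens. C8 has no hydrogen; it is bonded to O3 and C7 and double-bonded to an unlabelled alkene carbon outside the ring. That alkene carbon carries a methyl group and a cyclobutyl group. C7-C8 rises to a double bond, which makes C8 the middle carbon of the allene, double-bonded on both sides, with C7 as the methylene end. C5-O3 rises to a double bond, and C5 with its two oxygens departs as carbon dioxide. Barriers are told in electronic energy, at B3LYP-D3(BJ)/def2-SVP; as its zero a barrier has the reactant at its lowest located minimum; nothing was optimised in a solvent model: the gas-phase geometries are kept, and the energy in such a model is computed on them as they are. For this step the calculation gives a barrier of 45.0 kcal/mol in the gas phase and of 43.2 kcal/mol in a conductor-like polarizable continuum model of toluene, and the shift is -1.8 kcal/mol. Among the steps counted for the class, 60 in all, the median of the shifts is -1.1 kcal/mol, and -1.9 kcal/mol to -0.2 kcal/mol is the span of eight in ten; this step belongs to those counted and lies within that span. For a further step that belongs to this class, the estimate of the barrier in the conductor-like model of toluene is the value in the gas phase less 1.1 kcal/mol; that estimate has a margin of 0.9 kcal/mol (so far does the span reach from its median); such a margin leaves the continuum model's own error aside; at 0.9 kcal/mol the margin is over half of the median's 1.1 kcal/mol: the rule says which way the barrier shifts rather than how far. Worked through for this step, 45.0 kcal/mol less 1.1 kcal/mol equals 43.9 kcal/mol, beside 43.2 kcal/mol computed in the conductor-like model of toluene, and that leaves 0.7 kcal/mol, inside the margin; the barrier in the gas phase, left as it is, lies 1.8 kcal/mol from the value computed in the conductor-like model of toluene.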